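We begin with what the forecaster could see: the two structures, the bonds that change, the level, the medium and the question asked. It could see no number of the calculation, and neither have we yet, so let us stand where it stood.

On the board we write the step: `COc1ccc([C:2]#[C:1][C@@H:3](C)[O:7][CH:6]=[CH2:5])cc1>>COc1ccc([C:2]([CH2:5][CH:6]=[O:7])=[C:1]=[CH:3]C)cc1`.

As drawn, from left to right, this step is a propargyl Claisen-type [3,3]-sigmatropic rearrangement to an allene.

In the computed transition state, the group on the carbon losing its bond to oxygen is pseudo-equatorial: seen along the breaking bond, it lies farther than that carbon's hydrogen from the carbon beyond the oxygen; the pseudo-axial arrangement was not computed, so this barrier is that of the pseudo-equatorial arrangement alone and is not shown to be the reaction's lowest.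

Let us read the left side slowly. O7 carries the vinyl group, which is C6 with its end carbon C5, and O7 is also bonded to C3. C3 bears a methyl group and a hydrogen and is joined to the alkyne carbon C1. C2, at the other end of the alkyne, bears the para-methoxyphenyl ring.

Now the right side. C5-C2 forms and O7-C3 breaks. C6-O7 rises to a double bond, which gives the aldehyde, and C5-C6 drops to a single bond. C3-C1 rises to a double bond, and C1-C2 goes from triple to double, which leaves C1 in the middle of the allene. Count along the chain O7, C6, C5, C2, C1, C3 and we have the ring of six atoms that the reacting atoms form at the transition state.

With only these drawings, what should the barrier look like? The forecaster reasoned that the electron-rich aryl group on C2 would stabilize partial positive character and the developing allene at that carbon. It reasoned that the methyl group on C3 would weaken the carbon-oxygen bond that would have to break. The forecaster expected both effects to lower the barrier against the unsubstituted parent. It assumed that the parent would be a bit stiffer than the allyl case because the linear alkyne would have to bend. The forecaster judged that the barrier would come from a balance of these effects.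

What about the lengths? The forecaster expected a long forming carbon-carbon bond. It expected the breaking carbon-oxygen bond to be stretched less far because oxygen would hold its partner more tightly. The forecaster expected bond making and bond breaking to stand roughly level, and it judged the transition state to be central.

Now we put the calculation on the board. Energies are given in free energy (low modes after Grimme, 1 atm) at ωB97M-V/def2-TZVP//B3LYP-D3(BJ)/def2-SVP in the gas phase, unless something else is named, and a barrier is counted from the reactant at its lowest located minimum.

Between the two ends of the step stands a -18.4 kcal/mol reaction energy in free energy (low modes after Grimme, 1 atm) between the separate, relaxed molecules of the two sides at ωB97M-V/def2-TZVP//B3LYP-D3(BJ)/def2-SVP in the gas phase.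

How high is the climb on the way there?

Keeping the structures of the saddle point and of the minima on both sides as B3LYP-D3(BJ)/def2-SVP gave them, the barrier in free energy (low modes after Grimme, 1 atm) above the reactant at its lowest located minimum in the gas phase is 26.0 kcal/mol at B3LYP-D3(BJ)/def2-SVP, 24.4 kcal/mol at B3LYP-D3(BJ)/def2-TZVP, 31.1 kcal/mol at ωB97X-D/6-311+G(d,p), 33.4 kcal/mol at ωB97X-D/def2-SVP and 32.0 kcal/mol at ωB97M-V/def2-TZVP.

The blind forecast of 27.0 kcal/mol for the barrier in free energy (low modes after Grimme, 1 atm) above the reactant at its lowest located minimum at ωB97M-V/def2-TZVP//B3LYP-D3(BJ)/def2-SVP in the gas phase lies 5.0 kcal/mol under the calculated value.

Next we take the geometry of the ring, one bond at a time. For the bond that breaks, we go from an O7-C3 distance of 1.43 Å at the reactant end of the path to an O7-C3 distance of 1.95 Å at the transition state.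

The forecast of 1.95 Å for O7-C3 is exactly the calculated value and counts as a hit.

For the bond that forms, the path ends at a C5-C2 distance of 1.52 Å at the product end of the path. Back on the way there, the optimised structure has a C5-C2 distance of 2.32 Å at the transition state.

The forecast of 2.25 Å for C5-C2 is 0.07 Å shorter than the calculated value and counts as a hit.

Lengths alone leave one question open on the board: how far has each bond come? Bond orders are Wiberg bond orders in the IAO basis and charges are IAO charges, at B3LYP-D3(BJ)/def2-SVP.

The two bonds in play show C5-C2 with a bond order of 0.27 at the transition state and O7-C3 with a bond order of 0.39. Elsewhere in the ring we find C6-O7 with a bond order of 1.40 beside C3-C1 with a bond order of 1.40. Then come C5-C6 with a bond order of 1.52 and C1-C2 with a bond order of 2.35.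

As for the course of the step, along the path the bonds change in one stage. Measured against the two ends, C5-C2 has covered 28% of the way to its product bond order at the transition state, and O7-C3 has covered 57% of the way to its product bond order. In the same comparison, at the transition state, O7-C3 is further along than C5-C2. Between the two bonds we have a synchronicity of 0.65 at the transition state. Bond making and bond breaking thus stand less level than the forecaster expected, with breaking ahead.

On average the two forming and breaking bonds stand at 42% of their change in bond order at the transition state.

The blind forecast that the transition state would be central holds: the transition state is central.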